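Groups on the reacting atoms, straight off the drawing: `CC(C)(C)O[C:9](=[CH2:8])[N-:2][N+:7]#[C:6]C>>CC(C)(C)O[C:9]1=[N:2][N:7]=[C:6](C)[CH2:8]1`. The step drawn here, read from left to right, is a 1,5-electrocyclisation of an N-vinyl nitrile imine.

Study notes on the reactant: it is an open chain with no ring in it. C9 bears the tert-butoxy group through its oxygen and has a double bond to C8. C8 is a terminal methylene carbon, carrying two hydrogens and nothing else. C9 also holds N2, the nitrogen drawn with the formal negative charge. N2 is joined to N7, the nitrogen drawn with the formal positive charge, and N7 has a triple bond to C6. C6 carries a methyl group. Read along the backbone, the five atoms run C8, C9, N2, N7, C6, with the methylene carbon at one end and the methyl-bearing carbon at the other. The two formal charges sit on neighbouring nitrogens, and the molecule as a whole is neutral.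

Now the bonds. One bond forms: C6-C8, joining the two ends of that backbone. C9-C8 drops to a single bond. N2-C9 rises to a double bond. C6-N7 goes from a triple bond to a double bond. N2-N7 is drawn as a single bond on both sides of the arrow. Nothing leaves, and the tert-butoxy and methyl groups keep their places on C9 and C6. New in the product is a neutral five-membered ring with two carbon-nitrogen double bonds, and C8 is now a ring methylene between the carbons bearing those two groups.

Electronic energies in the gas phase, barriers from the reactant at its lowest located minimum; both levels on geometries from B3LYP-D3(BJ)/def2-SVP. At B3LYP-D3(BJ)/def2-SVP this step's barrier is 14.3 kcal/mol, at ωB97M-V/def2-TZVP 11.6 kcal/mol: a move by -2.7 kcal/mol. Among the 52 steps of its class computed alike the median move is -3.2 kcal/mol; between -4.3 kcal/mol and -2.9 kcal/mol lie eight of ten: this step lies over the upper end of that span. A next step of this class computed alike: its barrier at B3LYP-D3(BJ)/def2-SVP plus the class's median, give or take 1.1 kcal/mol, is what to expect at ωB97M-V/def2-TZVP: it held in eight of ten or more of these steps. For this step too the sum came within the allowance: 11.1 kcal/mol, 0.5 kcal/mol from its barrier at ωB97M-V/def2-TZVP; the allowance is the longer of the span's two sides, so a step beyond the span's nearer end can still lie within the allowance; without the median added the miss is 2.7 kcal/mol; this step is one of the 52 steps counted.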